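Which bonds have to be made and broken in the step `CC(=O)c1ccc([C:9]2=[CH:5][C@H:1]3O[C@@H:4]2[CH:8]=[CH:3]3)cc1>>CC(=O)c1ccc(-[c:9]2[cH:5][cH:1]o[cH:4]2)cc1.[CH:3]#[CH:8]`, and what stands on each of its two sides?

As drawn, from left to right, this step is a retro-Diels-Alder loss of an alkyne from a 7-oxanorbornadiene to a furan.

Two bonds break, C1-C3 and C4-C8, and both are drawn as single carbon-carbon bonds. No pair of atoms that stands apart in the reactant is joined on the product side; what is new there lies in the drawn order of bonds between atoms that were already joined. C1-C5 rises to a double bond. C9-C4 rises to a double bond. C5-C9, the ring double bond of the reactant that carries the substituent, drops to a single bond. C8-C3 rises to a triple bond.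

The left side is one molecule, `CC(=O)c1ccc([C:9]2=[CH:5][C@@H:1]3[CH:3]=[CH:8][C@H:4]2O3)cc1`, a bicyclic compound with an oxygen bridge. C1 and C4 are its bridgehead carbons, and the two-carbon unit C3-C8 spans them as a second bridge. The right side is two molecules. The first is `CC(=O)c1ccc(-[c:9]2[cH:5][cH:1]o[cH:4]2)cc1`, a furan whose ring runs from the oxygen through C1, C5, C9 and C4 and back to the oxygen. The second is `[CH:3]#[CH:8]`, acetylene, made up of C3 and C8.

At the reacting atoms, C9 carries a para-acetylphenyl group on both sides of the step and has no hydrogen. C1, C3, C4, C5 and C8 each carry one hydrogen.

Both reaction energies are differences between the separate, relaxed molecules of the two sides, product side less reactant side; throughout this class one molecule becomes two; the level is B3LYP-D3(BJ)/def2-SVP in the gas phase, for geometries and harmonic frequencies too.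

A correction of -4.1 kcal/mol leads from this step's reaction energy of 15.2 kcal/mol in electronic energy to 11.1 kcal/mol with zero-point energy.

Every vibration keeps some energy even at absolute zero, its zero-point energy; one molecule ends as two, so some vibrations have turned into free motion, and the product side holds less zero-point energy.

For the 8,144 computed steps of whatever class in which one molecule becomes two, the largest with 24 non-hydrogen atoms, the middle one of the corrections is -3.8 kcal/mol; four in five stay between -5.0 kcal/mol and -2.4 kcal/mol; a step of an unknown class can go by this: take 3.8 kcal/mol off its electronic reaction energy, give or take 1.4 kcal/mol.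

Narrowed to this class (242 counted steps) the median correction is -3.8 kcal/mol and four in five fall between -4.4 kcal/mol and -3.0 kcal/mol; the step told here stands inside that range.

The reaction energy with zero-point energy of a further step of this class is estimated by its electronic reaction energy less 3.8 kcal/mol, the margin being 0.8 kcal/mol (how far that range reaches from its median); a margin here is on the correction alone, not on the reaction energy's own accuracy.

On this step the coarser rule gives 11.4 kcal/mol against 11.1 kcal/mol computed: 0.3 kcal/mol apart, inside the coarser rule's margin of 1.4 kcal/mol.

With the class's median instead, 15.2 kcal/mol less 3.8 kcal/mol makes 11.4 kcal/mol, 0.3 kcal/mol away from the computed 11.1 kcal/mol, inside the class's margin of 0.8 kcal/mol; here the two rules come equally near.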